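The reactant `Fc1cc(F)cc([C@@H:4]2[CH:1]=[CH:6][CH:9]=[CH:2]2)c1` is a cyclopentadiene ring whose one saturated carbon carries a hydrogen and a difluorophenyl group; on either side of that carbon the ring holds a double bond. In the product `Fc1cc(F)cc([C:4]2=[CH:1][CH:6]=[CH:9][CH2:2]2)c1` the hydrogen sits on the neighbouring ring carbon, and the aryl-bearing carbon is part of the diene. As drawn, H4-C4 breaks and H4-C2 forms.

Atom by atom, the IAO charge, at B3LYP-D3(BJ)/def2-SVP, in e at the reactant end of the path, then at the transition state, then at the product end: H4 0.15, 0.26, 0.16; C4 -0.11, -0.07, 0.00; C1 -0.15, -0.20, -0.14; C6 -0.15, -0.16, -0.15; C9 -0.15, -0.19, -0.14; C2 -0.15, -0.20, -0.25.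

H4 is the single hydrogen on the aryl-bearing ring carbon C4, and it ends on the adjacent ring carbon C2, which becomes the methylene group of the product. In the calculation, H4 is more positive at the transition state than at either end of the path: by 0.11 e than at the reactant end, by 0.10 e than at the product end. Signs left aside, there is more charge on the named atoms at the transition state than at the reactant end of the path or at the product end.

The Wiberg bond orders (IAO basis, at B3LYP-D3(BJ)/def2-SVP) of the bonds that change, again at the reactant end of the path, the transition state and the product end: H4-C2 0.01, 0.40, 0.92; H4-C4 0.90, 0.46, 0.00; C4-C1 1.00, 1.29, 1.68; C6-C9 1.11, 1.41, 1.79; C1-C6 1.82, 1.50, 1.15; C9-C2 1.82, 1.41, 1.04.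

Both H4-C4 and H4-C2 join the same hydrogen to two ring carbons that are themselves bonded to each other in the five-membered ring. A synchronicity of 1 would mean that the bonds that form or break (H4-C2 and H4-C4) have all gone through the same share of their change in bond order at the transition state; it is 0.94, and the bonds that only change their order are not counted in it.

H4-C2 is the bond to the carbon that was an end of the diene in the reactant as drawn. At the saddle point, the transition state has a single imaginary frequency of 1183i cm-1; of the stretching of the two forming and breaking bonds in that mode H4-C2 makes up the largest share, 58%.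

For the passage of H4 from C4 to C2 the computed path has a barrier in electronic energy above the reactant at its lowest located minimum at ωB97M-V/def2-TZVP//B3LYP-D3(BJ)/def2-SVP in the gas phase that comes to 24.1 kcal/mol.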